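`CO/[CH:1]=[CH:4]/CCC/[CH:2]=[CH:5]/[CH:3]=[CH:6]/F`

A methoxy group sits on C1 and a fluorine sits on C6. C1 carries a double bond to C4, and three methylene groups tie C4 to C2. From C2 a conjugated run goes on: a double bond to C5, a single bond from C5 to C3, and a double bond from C3 to C6. The step as drawn is `CO/[CH:1]=[CH:4]/CCC/[CH:2]=[CH:5]/[CH:3]=[CH:6]/F>>CO[C@@H:1]1[C@H:4]2CCC[C@H:2]2[CH:5]=[CH:3][C@H:6]1F`. The step drawn here, read from left to right, is an intramolecular Diels-Alder reaction. Two bonds form, C2-C4 and C6-C1. C5-C3 rises to a double bond, while C2-C5, C3-C6 and C4-C1 each drop to a single bond. The product has a five-membered ring of carbons fused to a six-membered ring that keeps one double bond, with the methoxy and fluorine groups on neighbouring carbons.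

The forecaster reasoned that the methoxy group would make C4 the nucleophilic end of its double bond. The forecaster argued that the short chain would hold C2 close to C4, so C2-C4 should change before C6-C1. The forecaster judged that the path should run in one stage with no intermediate. The forecaster thought that the fluorine would only mildly activate the diene and that the tether would cost energy on the way to the cis ring fusion. The forecaster concluded that the climb should be thermally accessible but not easy. The forecaster expected a central transition state, midway between reactant and product.

Before reading off any energy, one convention: unless something else is named, an energy here is an electronic energy at B3LYP-D3(BJ)/def2-SVP in the gas phase and a barrier is counted from the minimum at the reactant end of the path. For the bonds, the bond orders are of Wiberg's kind, in the IAO basis. The two distances to follow are C2-C4 and C6-C1. At 4% of the stretch of the path in which the bonds change, the electronic energy at B3LYP-D3(BJ)/def2-SVP in the gas phase is 12.5 kcal/mol above the minimum at the reactant end of the path, with C2-C4 at 2.60 Å (bond order 0.06), C6-C1 at 2.67 Å (0.05).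

Where does the transition state lie? 44% of the stretch of the path in which the bonds change lies before the transition state. The blind forecast that the transition state would be central does not hold: judged by how far the bond changes have come at the transition state, 37% on average (under 40% early, over 60% late), the transition state is early; the per cent of the stretch says where it lies on the way, which is another measure.

How high is it? The calculation gives a barrier that comes to 29.2 kcal/mol above the minimum at the reactant end of the path, in electronic energy at ωB97M-V/def2-TZVP//B3LYP-D3(BJ)/def2-SVP in the gas phase. Beside it stands a barrier that comes to 23.7 kcal/mol above the minimum at the reactant end of the path, in electronic energy at B3LYP-D3(BJ)/def2-SVP in the gas phase. The blind forecast of 22.0 kcal/mol for the barrier in electronic energy above the minimum at the reactant end of the path at B3LYP-D3(BJ)/def2-SVP in the gas phase turned out 1.7 kcal/mol too low, which counts as a hit.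

Do C2-C4 and C6-C1 change together or one after the other? C2-C4 is half changed at 49% of the stretch of the path in which the bonds change, and C6-C1 is half changed at 54% of that stretch. The blind forecast that C2-C4 would change before C6-C1 along the path stays open: the calculation does not settle it. The forecast that the path would run in one stage holds: the path has a single stage.

Now back to C2-C4 and C6-C1. At 97% of the stretch of the path in which the bonds change, the electronic energy at B3LYP-D3(BJ)/def2-SVP in the gas phase is 16.8 kcal/mol below the minimum at the reactant end of the path, with C2-C4 at 1.65 Å (bond order 0.94), C6-C1 at 1.72 Å (0.89). The point at 97% of that stretch is not the path's end: its energy stands 18.2 kcal/mol above the minimum at the product end of the path. The step has a reaction energy that comes to -35.0 kcal/mol between the minima at the two ends of the path, in electronic energy at B3LYP-D3(BJ)/def2-SVP in the gas phase.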